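`Br[C:9](=[CH2:1])[CH:3]=[O:6].CC(C)O[CH:5]=[C:2](C)C`

A bromine sits on C9, which stands between the methylene end C1 and the aldehyde carbon C3, and the oxygen of that aldehyde group is O6. In the other partner an isopropoxy group sits on C5, while two methyl groups sit on C2, the second carbon of its double bond. The step as drawn is `Br[C:9](=[CH2:1])[CH:3]=[O:6].CC(C)O[CH:5]=[C:2](C)C>>CC(C)O[C@@H:5]1[O:6][CH:3]=[C:9](Br)[CH2:1][C:2]1(C)C`. The step drawn here, read from left to right, is a hetero-Diels-Alder reaction of a heterodiene with an alkene. Two bonds form, C1-C2 and O6-C5. In the drawn product C9-C3 rises to a double bond, while C1-C9, C3-O6 and C2-C5 each drop to a single bond.

The forecaster reasoned that the carbonyl and the bromine would leave the four-atom unit of C1, C9, C3 and O6 electron-poor. It reasoned that the ether oxygen would make C2 electron-rich. The forecaster expected nucleophilic C2 to pair with the electrophilic end C1 and O6 to meet C5. Such a matched pairing should give one concerted stage with no intermediate. The forecaster expected C1-C2 to change before O6-C5, the weaker bond of the two. That imbalance should carry C1-C2 along, so the forecaster judged the transition state to be central. The two methyl groups on C2 should add to the barrier, while the matched pairing should keep it in check.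

For the calculation, energies are given in electronic energy at B3LYP-D3(BJ)/def2-SVP in the gas phase and a barrier is counted from the complex of the two partners, unless something else is named. Here bond orders are Wiberg bond orders in the IAO basis. Where does the transition state lie? The transition state is reached at 33% of the stretch of the path in which the bonds change. Attention goes to C1-C2 and O6-C5: 33% into the stretch of the path in which the bonds change, the electronic energy at B3LYP-D3(BJ)/def2-SVP in the gas phase stands at 14.6 kcal/mol above the complex of the two partners; C1-C2 is 1.91 Å long (bond order 0.55), O6-C5 is 2.62 Å long (0.13). The blind forecast that the transition state would be central does not hold: the two forming bonds have made 35% of their change in bond order at the transition state, on average: by that measure (under 40% early, over 60% late) it is early; where it lies on the way, in per cent of the stretch, is another measure. Do the bonds change together or one after the other? The blind forecast that C1-C2 would change before O6-C5 along the path holds: along the path C1-C2 changes before O6-C5. Along the stretch, C1-C2 has made half of its change by 31% of the stretch of the path in which the bonds change, and O6-C5 has made half of its change by 72% of that stretch. As for the shape of the path, the blind forecast that the path would run in one stage holds: along the path the bonds change in one stage.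

How high is the saddle point? The calculation gives a barrier that comes to 18.4 kcal/mol above the complex of the two partners, in electronic energy at ωB97M-V/def2-TZVP//B3LYP-D3(BJ)/def2-SVP in the gas phase. The path's own profile has a barrier that comes to 14.6 kcal/mol above the complex of the two partners, in electronic energy at B3LYP-D3(BJ)/def2-SVP in the gas phase. The blind forecast of 14.0 kcal/mol for the barrier in electronic energy above the complex of the two partners at B3LYP-D3(BJ)/def2-SVP in the gas phase proved 0.6 kcal/mol too low, which counts as a hit.

Beyond the saddle point, attention returns to C1-C2 and O6-C5: 97% into the stretch of the path in which the bonds change, the electronic energy at B3LYP-D3(BJ)/def2-SVP in the gas phase stands at 7.4 kcal/mol below the complex of the two partners; C1-C2 is 1.56 Å long (bond order 0.95), O6-C5 is 1.62 Å long (0.77). At 97% of that stretch the path is not yet at its end: the energy there lies 19.3 kcal/mol above the minimum at the product end of the path. The step has a reaction energy of -26.7 kcal/mol between the minima at the two ends of the path, in electronic energy at B3LYP-D3(BJ)/def2-SVP in the gas phase.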